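The forecaster in this case could see the two structures, the bonds that change, the level, the medium and what was asked of it; it could see no number from the calculation, neither an energy nor a length nor a bond order. The step as drawn is `Clc1ccc([N:9]=[N+:7]=[N-:6])cc1.C[C:4](C(=O)C(F)(F)F)=[CH2:2]>>C[C@:4]1(C(=O)C(F)(F)F)[N:9](c2ccc(Cl)cc2)[N:7]=[N:6][CH2:2]1`. The step drawn here, read from left to right, is a 1,3-dipolar cycloaddition of an azide to an alkene. Partner A is `[N-:6]=[N+:7]=[N:9]c1ccc(Cl)cc1`, which bears N6, N7 and N9, and partner B is `[CH2:2]=[C:4](C)C(=O)C(F)(F)F`, which bears C2 and C4.

Read from the drawing, the azide chain runs N9, N7, N6, with the chlorophenyl ring on N9. The azide is drawn with a formal plus on N7 and a formal minus on N6, and neither molecule carries a net charge. The alkene runs from the methylene end C2 to C4, which carries a methyl group and a trifluoroacetyl group. Two bonds form, N9-C4 and N6-C2, and they close a ring of five atoms: N9, N7, N6, C2 and C4. In the same step C4-C2 drops to a single bond and N9-N7 drops to a single bond, while the drawn product keeps a double bond between N6 and N7. C4 ends up bonded to N9, C2, the methyl group and the trifluoroacetyl group.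

From these structures the forecaster reasoned that the trifluoroacetyl group would make the alkene strongly electron-poor. It reasoned that the filled orbital of the azide would donate into the empty orbital of the alkene. N6 was mistakenly thought to carry the largest coefficient on the azide side, where the filled orbital is in fact largest on the substituted nitrogen N9, and C2 was thought to carry the largest on the alkene side. The forecaster expected N6-C2 to lead and to be the considerably shorter forming bond at the transition state. From the same mistaken premise about the azide, the forecaster reasoned that smaller coefficients at both ends would make N9-C4 lag. The forecaster reasoned that the activation by the ketone would lower the barrier relative to a plain alkene. It expected the aryl azide to be only a moderate dipole, and it judged that the chloro substituent would hardly change that. The forecaster concluded that the barrier above the complex of the two partners would be typical for azide additions to activated alkenes. The forecaster reasoned that ring formation would be moderately exothermic and that the forming bonds would still be long. It concluded that the transition state would be central, neither early nor late.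

The geometry of the saddle point comes next. The optimised structure has an N6-C2 distance of 1.94 Å at the transition state. The forecast of 2.12 Å for N6-C2 proved 0.18 Å too long. At the aryl-bearing nitrogen the same structure has an N9-C4 distance of 2.27 Å. The forecast of 2.40 Å for N9-C4 proved 0.13 Å too long, which counts as a hit. The closed ring has an N9-C4 distance of 1.48 Å at the product end of the path and an N6-C2 distance of 1.47 Å.

The electronic side of the question needs one definition: by bond order is meant the Wiberg bond order in the IAO basis, by charge the IAO charge, at B3LYP-D3(BJ)/def2-SVP. For the forming bonds the calculation has N6-C2 with a bond order of 0.49 at the transition state and N9-C4 with a bond order of 0.25. Among the bonds already present in the partners, the saddle point has N9-N7 with a bond order of 1.39, N6-N7 with a bond order of 2.05 and C4-C2 with a bond order of 1.40. N6-C2 stands at 48% of its change in bond order, and N9-C4 stands at 26% of its change in bond order. The two forming bonds have made 37% of their change in bond order on average. The blind forecast that the transition state would be central does not hold: the saddle point is early. Along the path N6-C2 changes before N9-C4, and the path has a single stage.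

On the charges, the aryl-bearing nitrogen starts as N9 with a charge of -0.26 e at the reactant end of the path and appears as N9 with a charge of -0.18 e at the transition state. Taken as whole molecules, the calculation assigns a net charge of 0.00 e on partner A at the transition state and a net charge of 0.00 e on partner B at the transition state.

Now the energy of reaching this geometry. For all that follows, unless the sentence names something else, read every energy as electronic energy with zero-point energy at ωB97M-V/def2-TZVP on geometries from B3LYP-D3(BJ)/def2-SVP in the gas phase and every barrier as measured from the complex of the two partners. The cost divides into the distortion of each partner and the interaction between them: the 23.6 kcal/mol of electronic energy to distort partner A, the 8.5 kcal/mol of electronic energy to distort partner B and the electronic interaction energy of -23.1 kcal/mol between them add up to the barrier of 9.0 kcal/mol in electronic energy above the separated molecules at B3LYP-D3(BJ)/def2-SVP in the gas phase. The step as a whole has a -16.3 kcal/mol reaction energy between the minima at the two ends of the path, in electronic energy with zero-point energy at ωB97M-V/def2-TZVP//B3LYP-D3(BJ)/def2-SVP in the gas phase. For the climb itself the calculation arrives at a 23.0 kcal/mol barrier above the complex of the two partners, in electronic energy with zero-point energy at ωB97M-V/def2-TZVP//B3LYP-D3(BJ)/def2-SVP in the gas phase. The blind forecast of 18.5 kcal/mol for the barrier in electronic energy with zero-point energy above the complex of the two partners at ωB97M-V/def2-TZVP//B3LYP-D3(BJ)/def2-SVP in the gas phase proved 4.5 kcal/mol too low.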